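At the reactant end of the path, before any bond has started to change, the step is drawn as `C[C:7]#[N+:5][O-:6].CN(c1ccccc1)[C:9]#[N:3]>>CN(c1ccccc1)[c:9]1[o:6][n:5][c:7](C)[n:3]1`. As drawn, from left to right, this step is a 1,3-dipolar cycloaddition of a nitrile oxide to a nitrile.

The first molecule is the nitrile oxide, a chain of three reacting atoms, C7, N5 and O6. C7 and N5 are joined by a triple bond, and a methyl group sits on C7. N5 carries a formal positive charge. O6, joined to N5 by a single bond, carries a formal negative charge and bears no other group. The second molecule is the nitrile. Its cyano group consists of C9 and N3, joined by the triple bond N3-C9. N3 is the terminal atom of that group and bears no substituent. C9 is bonded to an amine nitrogen, which is no reacting atom and which carries a methyl group and a phenyl ring. Of the four atoms at the ends of the two reacting units, then, two bear a group as drawn: C7 its methyl group, and C9 the amine nitrogen with its two substituents.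

Two new bonds join the molecules. C7-N3 forms between the carbon of the nitrile oxide and the nitrogen of the nitrile. O6-C9 forms between the oxygen of the nitrile oxide and the carbon of the nitrile. These two bonds close a five-membered ring in the product, which runs C7, N3, C9, O6, N5 and back to C7. The methyl group stays on C7 and the amine nitrogen stays on C9, so the two substituted ring carbons are separated by N3 on one side and by the pair O6 and N5 on the other. On the left-hand side C7-N5 and N3-C9 are drawn as triple bonds; on the right-hand side both are bonds of the ring. N5 and O6 remain neighbours in that ring. As drawn, all the reacting atoms stay linked in the product.

Between the two ends, at the saddle point, the reacting atoms form a ring of five atoms. How far have C7-N3 and O6-C9 come at that point, and where does this step stand among the steps of its class?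

Counted from the complex of the two partners, the energies are electronic, at B3LYP-D3(BJ)/def2-SVP in the gas phase; how far a bond has come is measured by the share made of its change in Wiberg bond order from end to end of the path. This step's barrier is 18.3 kcal/mol and its reaction energy -51.2 kcal/mol. At the saddle point C7-N3 measures 2.04 Å (bond order 0.30) and O6-C9 measures 2.34 Å (bond order 0.19). The 59 steps of its class, computed alike, have a median of 21% for how far the two forming bonds have come at the saddle point, and eight of ten lie between 19% and 23%; here it is 21% on the mean: this step lies inside that span. Of these steps the half with a reaction energy of -52.5 kcal/mol or under has its saddle points at a median of 20%, the other half at 22%: in this class the bonds have come less far at the saddle points of the more downhill steps; this step is of the less downhill half. Taken class by class, 154 classes computed alike: the classes' saddle points lie at a median of 26% in the third with the most downhill median reaction energies (-108.0 kcal/mol to -35.0 kcal/mol), 39% in the middle third, 51% in the third at the uphill end (-10.0 kcal/mol to +38.3 kcal/mol); this step's class, at -52.5 kcal/mol, belongs to the first third; for related steps textbooks know this direction, the more downhill the earlier the saddle point, as the Hammond postulate. On a next step of this step's class allow for 2 points to either side of the class's median: eight of ten or more of its steps lie within that; less far the more downhill that next step is.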